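In `CC(=O)[CH:8]=[N+:2]=[N-:4]` an acetyl group and one hydrogen sit on C8, the carbon end of the diazo unit, with N2 next to it and N4 at the far end. In `CCC/[CH:7]=[CH:3]/C` a methyl group sits on C3 and a propyl group sits on C7. The step as drawn is `CC(=O)[CH:8]=[N+:2]=[N-:4].CCC/[CH:7]=[CH:3]/C>>CCC[C@@H:7]1[N:4]=[N:2][C@@H:8](C(C)=O)[C@H:3]1C`.

The step drawn here, read from left to right, is a 1,3-dipolar cycloaddition of a diazo compound to an alkene.

Reading the drawing, C8-C3 forms and N4-C7 forms. C3-C7 drops to a single bond, and so does C8-N2. The product is a five-membered ring made of C3, C7, N4, N2 and C8, and it keeps a nitrogen-nitrogen double bond.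

The forecaster reasoned that the acetyl group would steady the reactant and raise the barrier. It expected C8 to pay for lost delocalization as its geometry changes. The alkyl groups on the alkene should help a dipole with an electron-poor carbon. The forecaster thought that groups on both C3 and C7 would still cost some energy. It reasoned that trading the alkene double bond and the bonding of the diazo unit for two new bonds should release energy. It expected the acetyl group on the reactant side and the new ring with its substituents to give some of that back.

Which number do I quote for the barrier? To begin with, the level is ωB97M-V/def2-TZVP//B3LYP-D3(BJ)/def2-SVP in the gas phase, the energies are given in electronic energy and a barrier is counted from the separated molecules, unless something else is named. The calculation puts the saddle point at a barrier of 20.7 kcal/mol above the separated molecules, in electronic energy at ωB97M-V/def2-TZVP//B3LYP-D3(BJ)/def2-SVP in the gas phase. On the height of the climb, the blind forecast of 24.0 kcal/mol for the barrier in electronic energy above the separated molecules at ωB97M-V/def2-TZVP//B3LYP-D3(BJ)/def2-SVP in the gas phase came out 3.3 kcal/mol too high.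

Now I go through the kinds of energy. Next in line comes a barrier of 22.1 kcal/mol above the separated molecules, in electronic energy with zero-point energy at ωB97M-V/def2-TZVP//B3LYP-D3(BJ)/def2-SVP in the gas phase. Moving on, the same saddle point stands at a barrier of 21.5 kcal/mol above the separated molecules, in enthalpy at ωB97M-V/def2-TZVP//B3LYP-D3(BJ)/def2-SVP in the gas phase. The next entry is a barrier of 35.1 kcal/mol above the separated molecules, in free energy (harmonic, 1 atm) at ωB97M-V/def2-TZVP//B3LYP-D3(BJ)/def2-SVP in the gas phase.

The treatment of low modes after Grimme places each vibration's entropy between that of a harmonic oscillator and that of a free rotor, closer to the rotor the softer the vibration, and it leaves zero-point energy and enthalpy harmonic. That treatment gives a barrier of 35.9 kcal/mol above the separated molecules, in free energy (low modes after Grimme, 1 atm) at ωB97M-V/def2-TZVP//B3LYP-D3(BJ)/def2-SVP in the gas phase. A change of standard state brings a barrier of 34.0 kcal/mol above the separated molecules, in free energy (low modes after Grimme, 1 M) at ωB97M-V/def2-TZVP//B3LYP-D3(BJ)/def2-SVP in the gas phase. Its harmonic counterpart is a barrier of 33.2 kcal/mol above the separated molecules, in free energy (harmonic, 1 M) at ωB97M-V/def2-TZVP//B3LYP-D3(BJ)/def2-SVP in the gas phase.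

From where do I count? Counting from the complex, the calculation has a barrier of 25.7 kcal/mol above the complex of the two partners, in electronic energy at ωB97M-V/def2-TZVP//B3LYP-D3(BJ)/def2-SVP in the gas phase. The same start yields a barrier of 28.1 kcal/mol above the complex of the two partners, in free energy (low modes after Grimme, 1 M) at ωB97M-V/def2-TZVP//B3LYP-D3(BJ)/def2-SVP in the gas phase.

Where does the step lead? The path ends with a -26.7 kcal/mol reaction energy between the minima at the two ends of the path, in electronic energy at ωB97M-V/def2-TZVP//B3LYP-D3(BJ)/def2-SVP in the gas phase. The relaxed molecules show a -31.7 kcal/mol reaction energy between the separate, relaxed molecules of the two sides, in electronic energy at ωB97M-V/def2-TZVP//B3LYP-D3(BJ)/def2-SVP in the gas phase. The blind forecast of -29.0 kcal/mol for the reaction energy in electronic energy between the separate, relaxed molecules of the two sides at ωB97M-V/def2-TZVP//B3LYP-D3(BJ)/def2-SVP in the gas phase came out 2.7 kcal/mol too high.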